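`C[C:9]([O:1][C@@H:4](c1cccc([N+](=O)[O-])c1)[CH:2]=[CH2:3])=[CH2:6]`

We begin with the ring of six atoms on the board: O1, C9, C6, C3, C2, C4, and back to O1. Here is the step as drawn: `C[C:9]([O:1][C@@H:4](c1cccc([N+](=O)[O-])c1)[CH:2]=[CH2:3])=[CH2:6]>>C[C:9](=[O:1])[CH2:6][CH2:3]/[CH:2]=[CH:4]/c1cccc([N+](=O)[O-])c1`.

Let us walk round it. In the reactant, O1 joins C9 to C4. C9 carries a methyl group and stands in a double bond to C6, a methylene end. C4 is a stereocentre bearing a hydrogen, an aromatic ring with a nitro group, and C2. C2 stands in a double bond to C3, another methylene end. C3 and C6 have no bond between them in the reactant.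

Now the changes. C6-C3 forms. O1-C4 breaks. C9-O1 rises to a double bond and C6-C9 drops to a single bond. C2-C3 drops to a single bond and C4-C2 rises to a double bond. What we have at the end is an open chain: a ketone at C9, then C6 and C3 as two methylene groups, then a trans double bond between C2 and C4, with the aromatic ring on C4.

As drawn, from left to right, this step is a Claisen-type [3,3]-sigmatropic rearrangement of an allyl vinyl or allyl aryl ether, sulfide or amine.

In the calculation, the saddle point has these atoms in a chair.

So we have three questions on the board. How high is this saddle point? Does that number move when we change the level on the same structures? Where does the step end?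

Let us fix our terms: here the level is ωB97M-V/def2-TZVP//B3LYP-D3(BJ)/def2-SVP in the gas phase, energies are told in electronic energy and a barrier is measured from the reactant at its lowest located minimum, save where something else is named. For this saddle point, the calculation gives a barrier that comes to 29.7 kcal/mol in electronic energy above the reactant at its lowest located minimum at ωB97M-V/def2-TZVP//B3LYP-D3(BJ)/def2-SVP in the gas phase.

Next we keep the structures in place and change the energy calculation alone. On the geometries optimised at B3LYP-D3(BJ)/def2-SVP, the saddle point's and those of the minima on both sides, the barrier in electronic energy above the reactant at its lowest located minimum in the gas phase comes to 24.0 kcal/mol at B3LYP-D3(BJ)/def2-SVP, 23.2 kcal/mol at B3LYP/6-31G(d), 22.1 kcal/mol at B3LYP-D3(BJ)/6-31G(d) and 29.7 kcal/mol at ωB97M-V/def2-TZVP.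

We can take the shifts one at a time, each against the level that produced the geometries. Going from B3LYP-D3(BJ)/def2-SVP to B3LYP/6-31G(d)//B3LYP-D3(BJ)/def2-SVP, in electronic energy in the gas phase, moves the barrier, counted from the reactant at its lowest located minimum, by 0.8 kcal/mol: the two values count as about the same. Going from B3LYP-D3(BJ)/def2-SVP to B3LYP-D3(BJ)/6-31G(d)//B3LYP-D3(BJ)/def2-SVP, in electronic energy in the gas phase, lowers the barrier, counted from the reactant at its lowest located minimum, by 1.9 kcal/mol.

That leaves the far end of the path. We write down a reaction energy of -25.1 kcal/mol in electronic energy between the minima at the two ends of the path at B3LYP-D3(BJ)/def2-SVP in the gas phase. Beside it we write a reaction energy of -24.4 kcal/mol in electronic energy between the minima at the two ends of the path at ωB97M-V/def2-TZVP//B3LYP-D3(BJ)/def2-SVP in the gas phase.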